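`C[N-:4][N+:2]#[C:8]C(F)(F)F.C/[CH:6]=[CH:7]/C>>C[N:4]1[N:2]=[C:8](C(F)(F)F)[C@@H:6](C)[C@@H:7]1C`

`C[N-:4][N+:2]#[C:8]C(F)(F)F.C/[CH:6]=[CH:7]/CO>>C[N:4]1[N:2]=[C:8](C(F)(F)F)[C@H:6](C)[C@H:7]1CO`

The two reactions shown share their class: either one, taken from left to right as drawn, is a 1,3-dipolar cycloaddition of a nitrile imine to an alkene.

The single change between the two structures lies on C7: the methyl member carries a methyl group there, the hydroxymethyl member a hydroxymethyl group. The left-hand side of each reaction holds two molecules. One is the same nitrile imine in both members, the chain C8, N2, N4, with a triple bond between C8 and N2, a formal positive charge on N2 and a formal negative charge on N4; a trifluoromethyl group stands on C8 and a methyl group on N4. The other is an open-chain alkene with its double bond between C6 and C7 and a methyl group on C6. The right-hand side holds one neutral molecule, a five-membered ring of N4, N2, C8, C6 and C7. Two bonds are new on that side: C8-C6 forms, and N4-C7 forms. C6-C7 drops to a single bond, and C8-N2, triple on the left-hand side, is double on the right-hand side. The changed group stands directly on C7 on both sides: an alkene carbon on the left, and on the right a ring carbon bonded to N4 and C6. In the hydroxymethyl member, its oxygen lies two bonds from C7.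

The same structures, those optimised at B3LYP-D3(BJ)/def2-SVP, are used at both levels; a difference of 1.0 kcal/mol or less is too close to call; above that, the lower reaction energy is the more negative or less positive one; one definition serves both members: right-hand side less left-hand side, taken between the separate, relaxed molecules of the two sides; what is compared throughout is the electronic reaction energy in the gas phase.

The methyl member has a reaction energy of -71.1 kcal/mol at B3LYP-D3(BJ)/def2-SVP, the hydroxymethyl member one of -73.9 kcal/mol; the hydroxymethyl member's reaction energy is the lower of the two, by 2.8 kcal/mol.

The methyl member's reaction energy at B3LYP-D3(BJ)/def2-TZVP amounts to -62.9 kcal/mol, the hydroxymethyl member's to -65.0 kcal/mol: a difference of 2.1 kcal/mol, and the hydroxymethyl member lies lower.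

The difference, the hydroxymethyl member's reaction energy less the methyl member's, is itself a reaction energy: that of a formal exchange, the hydroxymethyl member's reaction run forwards and the methyl member's run backwards.

As the level changes, the methyl member's reaction energy shifts by +8.2 kcal/mol, the hydroxymethyl member's by +8.9 kcal/mol; with its sign, the difference is -2.8 kcal/mol before and -2.1 kcal/mol after the change, 0.7 kcal/mol apart.

For this class the count runs over 149 pairs, which draw on 178 reactions: one reaction energy shifts by 6.9 kcal/mol and a pair's difference by 0.4 kcal/mol (median sizes); in eight pairs out of ten the difference changes by 1.1 kcal/mol at most; 101 pairs can be ranked at B3LYP-D3(BJ)/def2-SVP, and at B3LYP-D3(BJ)/def2-TZVP the ranking is unchanged in 89, reversed in 1 and lost, as too close, in 11; this pair was itself counted.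

In the case of one more pair from this class, no correction is applied: the difference at B3LYP-D3(BJ)/def2-SVP is taken over at B3LYP-D3(BJ)/def2-TZVP, and eight times out of ten that misses by 1.1 kcal/mol or less; in 89 of the 101 ranked pairs the lower member stays the same; single reaction energies are shifted at least twice as much, 6.9 kcal/mol against 0.4 kcal/mol in the median; whether either level is right in itself, these counts do not say.

This pair: a change of 0.7 kcal/mol in the difference, within the 1.1 kcal/mol that covers eight pairs in ten; and the hydroxymethyl member keeps the lower reaction energy from B3LYP-D3(BJ)/def2-SVP to B3LYP-D3(BJ)/def2-TZVP.

How often such an estimate holds was counted on some computed cases of the class; for further cases it may hold less often.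

B3LYP-D3(BJ)/def2-TZVP puts the reaction energies too high: on the same geometries ωB97M-V/def2-TZVP gives -75.4 kcal/mol for the methyl member and -77.9 kcal/mol for the hydroxymethyl member.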